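What the forecaster could see was the pair of drawn structures, `NO[C:8](N)=[C:1]([NH2:5])[NH2:3]` and `NO[C:8](N)([C-:1]=[NH2+:5])[NH2:3]`, the list of bonds that change, and the level and medium of the calculation. What it could not see was any energy, any distance or any bond order. The drawings alone say a good deal. In the reactant, C1 carries two amino groups, N3 and N5, and is doubly bonded to C8, which carries a further amino group and the oxygen of the aminooxy group. In the product, N3 stands on C8, C1 keeps only C8 and N5 as neighbours, and the drawing gives C1 a formal negative and N5 a formal positive charge. C8-N3 forms and C1-N3 breaks, and the three atoms C1, C8 and N3 make up the ring of the transition state.

The forecaster pictured an amino group passing from one carbon to the next through a bridged arrangement. It reasoned that the product gives up the double bond and the lone-pair conjugation at C8, so the step should cost a great deal of energy. The forecaster thought that donation from N5 to C1 would recover only a part of this loss. It assumed a real barrier for the way back as well, and the forward barrier was expected to be the reaction energy with that return barrier on top. From the cost of the step the forecaster inferred a transition state close to the product. C1-N3 should then be stretched beyond a normal length, while C8-N3 should already be fairly short.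

The geometry comes before the energy. For the new bond the calculation gives a C8-N3 distance of 1.76 Å at the transition state, against a C8-N3 distance of 1.44 Å at the product end of the path; the blind forecast of 1.72 Å for C8-N3 at the transition state was 0.04 Å too short, which counts as a hit. For the bond that is given up the calculation gives a C1-N3 distance of 1.55 Å, against a C1-N3 distance of 1.42 Å at the reactant end of the path; the blind forecast of 1.95 Å for C1-N3 at the transition state was 0.40 Å too long. The saddle point has a single imaginary frequency of 321i cm-1, and C8-N3 makes up 88% of the stretching of the two forming and breaking bonds in the imaginary mode.

The next question is how far the bonding itself has moved at this geometry. A convention is needed here: bond orders are Wiberg bond orders in the IAO basis and charges are IAO charges, at B3LYP-D3(BJ)/def2-SVP. The calculation gives a C8-N3 bond order of 0.52 at the transition state and a C1-N3 bond order of 0.81. In terms of progress, C8-N3 has made 49% of its change in bond order, and C1-N3 has made 23% of its change in bond order. For the pair, the two forming and breaking bonds have made 36% of their change in bond order on average. On the position of the saddle point along the path: the blind forecast that the transition state would be late does not hold: this is an early transition state.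

There remains the height of the saddle point. The convention for energies: unless something else is named, an energy here is an electronic energy at ωB97M-V/def2-TZVP on geometries from B3LYP-D3(BJ)/def2-SVP in the gas phase, and a barrier is counted from the minimum at the reactant end of the path. Between the two ends the calculation gives a reaction energy of 26.9 kcal/mol in electronic energy between the minima at the two ends of the path at ωB97M-V/def2-TZVP//B3LYP-D3(BJ)/def2-SVP in the gas phase. For the climb itself the calculation gives a 55.5 kcal/mol barrier in electronic energy above the minimum at the reactant end of the path at ωB97M-V/def2-TZVP//B3LYP-D3(BJ)/def2-SVP in the gas phase. On the barrier: the blind forecast of 60.0 kcal/mol for the barrier in electronic energy above the minimum at the reactant end of the path at ωB97M-V/def2-TZVP//B3LYP-D3(BJ)/def2-SVP in the gas phase was 4.5 kcal/mol too high.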